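Question: for the step `C[CH:9]([CH3:6])[C@H:5]1C[C@H:1]1[OH:2]>>[CH4:6].C/[CH:9]=[CH:5]/C[CH:1]=[O:2]`, how high is the barrier, how long are O2-H2 and C5-C1 at the transition state, and where between the two sides does that transition state stand?

The forecaster pictured a closed loop of six reacting atoms on seeing the structures. It reasoned that the oxygen lone pair would push toward a carbonyl group at the ring carbon, and that the pair of the ring bond would go into the new alkene. The forecaster thought that the three-membered ring and the push from the hydroxyl oxygen should make the opening toward an aldehyde comparatively easy. Against this, the forecaster argued that a methyl group would be a poor leaving group for a hydrogen transfer, since no heteroatom would stabilise the departing fragment. The barrier was therefore expected to be high, though eased by the ring. The forecaster judged ring opening with carbonyl formation to be the driving part, so the ring bond should be stretched a good deal at the transition state. The hydroxyl hydrogen was expected to sit roughly in the middle of its transfer. The forecaster reasoned that bond breaking would dominate while the products should lie lower in energy, and it concluded that the transition state should be central.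

Now the structures as drawn. The reactant `C[CH:9]([CH3:6])[C@H:5]1C[C@H:1]1[OH:2]` is a cyclopropanol that carries an isopropyl group on C5. Between reactant and products C6-H2 forms, while O2-H2 breaks, C5-C1 breaks and C6-C9 breaks. C1-O2 rises to a double bond, and C9-C5 rises to a double bond. The products are methane, `[CH4:6]`, and an unsaturated aldehyde, `C/[CH:9]=[CH:5]/C[CH:1]=[O:2]`. The reacting atoms form a ring of six at the transition state.

The saddle point and the energies at B97-D3/def2-mSVP are those of the data set of Grambow, Pattanaik and Green: electronic energies with zero-point energy in the gas phase, each side as the set optimised it, the molecules of a side together as one complex. The set checked that the motion of the imaginary mode fits the bonds that change and reports no path followed down from the saddle point. Bond orders (Wiberg, IAO basis) and IAO charges are ours, at B3LYP-D3(BJ)/def2-SVP on the set's geometries, as is any energy named at that level.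

The geometry of the saddle point shows lengths of 1.46 Å for C6-H2 and 1.16 Å for O2-H2 and 1.72 Å for C5-C1 and 2.31 Å for C6-C9 at the transition state. For reference, the calculation gives O2-H2 at 0.98 Å in the reactant and C5-C1 at 1.51 Å. On the ring bond and the bond to the methyl group: C5-C1 at the transition state, 1.72 Å, is shorter than C6-C9, 2.31 Å. In shares of the bond-order change, C5-C1 has made 33% of its change in bond order at the transition state, and C6-C9 has made 57% of its change in bond order. On the hydrogen transfer: O2-H2 and C6-H2 are about equally far along at the transition state. The overall measure is this: on average the four forming and breaking bonds stand at 42% of their change in bond order at the transition state. The calculation also gives a synchronicity of 0.89 at the transition state and a single imaginary frequency of 1129i cm-1. The methyl carbon carries -0.38 e on C6 in the reactant and -0.56 e on C6 at the transition state.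

For the energies, the calculation gives a barrier of 51.6 kcal/mol above the reactant. Beside it stands a -12.0 kcal/mol reaction energy. The way back has a 63.6 kcal/mol reverse barrier above the products' complex.

The verdicts, item by item. On the energy: the blind forecast of 58.0 kcal/mol for the barrier was 6.4 kcal/mol too high. On the oxygen-hydrogen length: the blind forecast of 1.25 Å for O2-H2 at the transition state was 0.09 Å too long, which counts as a hit. On the ring bond: the forecast of 2.05 Å for C5-C1 was 0.33 Å too long. On the position of the transition state: the blind forecast that the transition state would be central holds: the transition state is central.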